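The groups on and next to the reacting atoms can be read off the reaction as drawn: `C/[CH:2]=[CH:1]\O.[H]/N=[C:9](\C)[NH2:6]>>[H]/N=[C:9](\C)[C@H:1](O)[C@H:2](C)[NH2:6]`. A class here gathers steps in which the same bonds change; in this step a carbon-carbon bond forms, a carbon-nitrogen bond forms, a carbon-nitrogen bond breaks and a carbon-carbon double bond becomes a single bond; its fellow members are steps that start from two molecules, from a public data set, recomputed here. Of a structure only the changing bonds, and which of them have an atom in common, decide on membership; 10 non-hydrogen atoms is the largest member's size.

One molecule is an enol, with its double bond between C1 and C2. C1 bears the hydroxyl group and one hydrogen; C2 bears a methyl group and one hydrogen. The methyl and hydroxyl groups are drawn cis across the double bond. The other molecule is acetamidine. Its central carbon, C9, bears a methyl group, an imine nitrogen carrying one hydrogen, and the amino nitrogen N6, joined to C9 by a single bond. Between these two molecules C9-N6 breaks, C9-C1 forms and N6-C2 forms, all in the same step, and C1-C2 drops to a single bond. At the saddle point the reacting atoms C1, C2, N6 and C9 form a ring of four atoms. The product is an open chain with two new bonds: C1 now bears the hydroxyl group and the imine carbon C9, and C2 bears the methyl group and the amino group of N6. Both C1 and C2 are drawn there as stereocentres.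

In this class two molecules meet at the saddle point; level, geometries and harmonic frequencies: B3LYP-D3(BJ)/def2-SVP, gas phase; both barriers count from the separated molecules. To the electronic barrier is added the change in zero-point energy, the energy that a molecule's vibrations keep even at absolute zero. For this step the calculation gives 47.7 kcal/mol in electronic energy and 48.8 kcal/mol with zero-point energy: its correction is +1.1 kcal/mol. 210 steps counted for the class: a median correction of +1.1 kcal/mol, four in five between +0.3 kcal/mol and +1.9 kcal/mol; this step's correction lies inside that range. With 1.1 kcal/mol added, the electronic barrier met the barrier with zero-point energy within 0.8 kcal/mol in at least four of five counted steps; the same serves for a further step of the class. Checked on this step itself: 48.8 kcal/mol from the rule, 48.8 kcal/mol from the calculation, a distance of 0.0 kcal/mol, inside the margin.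

How often such an estimate holds was counted on some computed cases of the class; for further cases it may hold less often.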